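We start where the forecaster started, at the step as drawn on the board: `C[CH:6]=[C:8]=O.CC(F)=[C:3]=[O:7]>>C/C(F)=[C:3]1/[C@H:6](C)[C:8](=O)[O:7]1`. The forecaster thought of C6 as the nucleophilic end of a cumulated system. It reasoned that C3 would be the electrophilic site of the other molecule. The fluorine on the carbon next to C3 should make that site more electrophilic still. O7 should help too by taking up negative charge as the ring closes.

Let us pause and name what stands on the board. The step drawn here, read from left to right, is a [2+2] cycloaddition of two ketenes to a 4-alkylidene beta-lactone (the diketene type). Partner A is `C[CH:6]=[C:8]=O`, which bears C6 and C8, and partner B is `CC(F)=[C:3]=[O:7]`, which bears C3 and O7. C6 carries a methyl group and a double bond to C8. C8 carries the oxygen of its own carbonyl. The carbon next to C3 carries the fluorine and a methyl group. C3 carries O7 by a double bond. The drawn product holds a four-membered ring. Two bonds form, C6-C3 and C8-O7.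

Back to the forecast, then. The forecaster expected the carbon-carbon bond to form first because that pairing should be the strongest. It reasoned that the closure of C8-O7 would trail because C8 would have to bend out of linearity and O7 would have to swing in. It pictured a carbon-carbon distance close to bonding and a carbon-oxygen distance still wide. For the barrier the forecaster reasoned that the fluorine should lower it by activating C3. The methyl on C6 should lower it as well by raising the nucleophilicity there. It guessed a figure for the climb with both effects in mind. The forecaster judged the transition state to be central because one bond should be well formed and the other still distant. It reasoned as well that the two frameworks would be only partly bent.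

That is the forecast, and we now turn to what the calculation holds. What follows is electronic energy at PBE0-D3(BJ)/def2-TZVP on geometries from B3LYP-D3(BJ)/def2-SVP in the gas phase wherever nothing else is named, with each barrier counted from the complex of the two partners. The climb out of the complex comes to a 4.9 kcal/mol barrier in electronic energy above the complex of the two partners at PBE0-D3(BJ)/def2-TZVP//B3LYP-D3(BJ)/def2-SVP in the gas phase. The blind forecast of 22.0 kcal/mol for the barrier in electronic energy above the complex of the two partners at PBE0-D3(BJ)/def2-TZVP//B3LYP-D3(BJ)/def2-SVP in the gas phase was 17.1 kcal/mol too high. For the step as a whole we note a reaction energy in electronic energy between the minima at the two ends of the path at PBE0-D3(BJ)/def2-TZVP//B3LYP-D3(BJ)/def2-SVP in the gas phase that comes to -43.9 kcal/mol.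

Now the two distances on the board. The optimised structure has C6-C3 at 1.58 Å at the transition state. The forecast of 1.95 Å for C6-C3 was 0.37 Å too long. For the carbon-oxygen bond we find C8-O7 at 2.42 Å. The forecast of 2.45 Å for C8-O7 was 0.03 Å too long, which counts as a hit.

Next we look at the motion that carries the two molecules across. That mode has a single imaginary frequency of 257i cm-1. Of the stretching of the two forming bonds in the imaginary mode, C8-O7 makes up 95%.

We turn from distances to electrons. By bond order is meant the Wiberg bond order in the IAO basis, by charge the IAO charge, at B3LYP-D3(BJ)/def2-SVP. Between the two partners, which way does charge move? The gap from the HOMO of partner A to the LUMO of partner B at B3LYP-D3(BJ)/def2-SVP, 4.3 eV, is smaller than the gap from the HOMO of partner B to the LUMO of partner A at B3LYP-D3(BJ)/def2-SVP, 5.2 eV. Partner A has given up 0.47 e of charge at the transition state, and partner B has taken up 0.47 e of charge at the transition state. On the atoms themselves, O7 carries a charge of -0.28 e on O7 at the reactant end of the path and then a charge of -0.57 e on O7 at the transition state. Across the ring, C6 carries a charge of -0.35 e on C6 at the reactant end of the path and then a charge of -0.16 e on C6 at the transition state.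

How far have the bonds come? The two bonds already present show a C6-C8 bond order of 1.11 and a C3-O7 bond order of 1.37. C6-C3 has covered 80% of the way to its product bond order, and C8-O7 has covered 16% of the way to its product bond order. On average the two forming bonds stand at 48% of their change in bond order. The blind forecast that the transition state would be central holds: the transition state is central.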